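`FC(F)(F)/[CH:6]=[CH:9]/[CH:2]=[CH2:3].FC(F)[CH:4]=[O:8]`

Both reactions start from the same aldehyde, `O=CC(F)F`, and from a four-carbon chain, C3, C2, C9 and C6, with double bonds at C3-C2 and C9-C6. The trifluoromethyl member is drawn as `FC(F)(F)/[CH:6]=[CH:9]/[CH:2]=[CH2:3].FC(F)[CH:4]=[O:8]>>FC(F)[C@@H:4]1[CH2:3][CH:2]=[CH:9][C@@H:6](C(F)(F)F)[O:8]1`. In both reactions two new bonds form, C3-C4 and C6-O8, and they close a ring of six atoms. C3-C2 and C9-C6 each drop to a single bond, C2-C9 rises to a double bond, and C4-O8 drops to a single bond.

The one change is the group on C6: a trifluoromethyl group in `[CH2:3]=[CH:2]/[CH:9]=[CH:6]/C(F)(F)F`, a 2-furyl group in `[CH2:3]=[CH:2]/[CH:9]=[CH:6]/c1ccco1`. C6 gains a bond in this step, and the change therefore sits directly on a reacting atom. What follows concerns these two members and this one step. What does the change do to the barrier? How do the two new bonds stand at each transition state? What happens at O8, the atom that meets the changed carbon?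

Energies are given in electronic energy at ωB97M-V/def2-TZVP//B3LYP-D3(BJ)/def2-SVP in the gas phase and a barrier is counted from the separated molecules, unless something else is named. From the 2-furyl member to the trifluoromethyl member the barrier in electronic energy above the separated molecules at ωB97M-V/def2-TZVP//B3LYP-D3(BJ)/def2-SVP in the gas phase goes up by 5.1 kcal/mol, from 17.1 kcal/mol to 22.2 kcal/mol. Beside that stands a second pair of barriers: the barrier in electronic energy above the separated molecules at B3LYP-D3(BJ)/def2-SVP in the gas phase for the trifluoromethyl member, 15.0 kcal/mol, is higher than that for the 2-furyl member, 10.9 kcal/mol.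

Each transition state has its reacting atoms in a ring of six atoms, exo in shape. By bond order is meant the Wiberg bond order in the IAO basis, by charge the IAO charge, at B3LYP-D3(BJ)/def2-SVP. The inquiry begins at the substituted carbon, with C6-O8, and then turns to C3-C4, the new bond at the methylene end, three bonds along the chain from C6. For the 2-furyl member the calculation sets these two bonds side by side: at the transition state of the 2-furyl member, C6-O8 is less advanced than C3-C4. How evenly do the bonds change in each member? The synchronicity at the transition state of the trifluoromethyl member, 0.86, is larger than that at the transition state of the 2-furyl member, 0.61. As for the place along the path, the transition state is early in both members. Several further quantities can be set side by side at this point: the two members are about the same in the mean share of their change in bond order that the two forming bonds have made, the charge on C3, the charge on C6 and the charge on C4, all at the transition state.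

Where does each step end? The products are `FC(F)[C@@H:4]1[CH2:3][CH:2]=[CH:9][C@@H:6](C(F)(F)F)[O:8]1` and `FC(F)[C@H:4]1[CH2:3][CH:2]=[CH:9][C@H:6](c2ccco2)[O:8]1`, each with a ring of six atoms that holds one oxygen and carries the varied group on C6. The reaction energy in electronic energy between the separate, relaxed molecules of the two sides at ωB97M-V/def2-TZVP//B3LYP-D3(BJ)/def2-SVP in the gas phase for the trifluoromethyl member, -34.2 kcal/mol, is lower than that for the 2-furyl member, -30.6 kcal/mol.

That leaves O8, the oxygen that closes the ring on C6. In the optimised structures, the charge on O8 at the transition state of the 2-furyl member, -0.49 e, is more negative than that at the transition state of the trifluoromethyl member, -0.42 e. Does the charge on O8 go along with the barrier in this pair?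

In this pair the lower barrier in electronic energy above the separated molecules at ωB97M-V/def2-TZVP//B3LYP-D3(BJ)/def2-SVP in the gas phase goes with the more negative charge on O8 at the transition state.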